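`[CH:9]#[N+:7][CH2-:3].CC[C:4](C(F)(F)F)=[O:5]`

Two bonds have to be made, C9-C4 and C3-O5, and none has to be broken outright, in the reaction `[CH:9]#[N+:7][CH2-:3].CC[C:4](C(F)(F)F)=[O:5]>>CC[C@@:4]1(C(F)(F)F)[CH:9]=[N:7][CH2:3][O:5]1`. As drawn, from left to right, this step is a 1,3-dipolar cycloaddition of a nitrile ylide to a carbonyl group. On the left stands the nitrile ylide `[CH:9]#[N+:7][CH2-:3]`: C9 carries one hydrogen and a triple bond to N7, N7 bears a formal positive charge, and C3 is a methylene end with a formal negative charge. Its partner is the ketone `CC[C:4](=[O:5])C(F)(F)F`, whose carbonyl carbon C4 bears an ethyl group and a trifluoromethyl group and is double-bonded to O5. On the right stands one neutral molecule, `CC[C@@:4]1(C(F)(F)F)[CH:9]=[N:7][CH2:3][O:5]1`, with a ring of five atoms in the sequence C4, C9, N7, C3, O5. C4-O5 drops to a single bond. The triple bond of the ylide appears in the ring as a carbon-nitrogen double bond. Both formal charges are gone on the product side. C4 now carries four different substituents, the ethyl group, the trifluoromethyl group, O5 and C9, and it is drawn with one defined configuration. The comparison is of electronic energies in the gas phase; each reaction energy is taken between the separate, relaxed molecules of the two sides; the two levels differ in how the energy is computed, not in the structures: the geometries are those of B3LYP-D3(BJ)/def2-SVP. This step's reaction energy reads -58.7 kcal/mol at B3LYP-D3(BJ)/def2-SVP and -53.2 kcal/mol at B3LYP-D3(BJ)/def2-TZVP: the reaction energy shifts by +5.5 kcal/mol. In this class, with 51 steps counted, the median shift is +4.8 kcal/mol and eight of ten fall between +3.8 kcal/mol and +7.0 kcal/mol; among those counted, this step lies inside that span. For a further step of this class, add 4.8 kcal/mol to the value at B3LYP-D3(BJ)/def2-SVP, and the result estimates that step's reaction energy at B3LYP-D3(BJ)/def2-TZVP, usually to within 2.2 kcal/mol, as far as that span reaches from the median; the margin is on the shift between the two levels alone, not on how accurate either level is. Applied to this step, the rule turns -58.7 kcal/mol into -53.9 kcal/mol (plus 4.8 kcal/mol); at B3LYP-D3(BJ)/def2-TZVP the calculation gives -53.2 kcal/mol; the two values lie 0.7 kcal/mol apart, inside the margin.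

How often such an estimate holds was counted on some computed cases of the class; for further cases it may hold less often.

For steps of this kind the more reliable ωB97M-V/def2-TZVP puts the reaction energy about 11 kcal/mol lower than B3LYP-D3(BJ)/def2-TZVP does, which would make it about -64 kcal/mol for this step.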